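`O=C(c1ccco1)[C@H]1C[C@@H:2]2[CH:6]=[CH:3][C@H:1]1[N:7]=[N:9]2`

I start with the bridged ring and what hangs on it. C1 and C2 are the two bridgeheads. C1 carries N7, and C2 carries N9. The two nitrogens are joined by a double bond and form one bridge between the bridgeheads. C3 and C6 form a second bridge, also joined by a double bond. C1 stands next to the ring carbon that bears the ketone, and that ketone carries a furan ring. C2 stands next to the ring's methylene. Neither bridgehead bears the ketone itself.

Now I write the step down: `O=C(c1ccco1)[C@H]1C[C@@H:2]2[CH:6]=[CH:3][C@H:1]1[N:7]=[N:9]2>>O=C(c1ccco1)[C@H]1C[CH:2]=[CH:6][CH:3]=[CH:1]1.[N:9]#[N:7]`.

I read the changes off the two sides. Two bonds break: C2-N9 and N7-C1. C2-C6 rises to a double bond. C1-C3 rises to a double bond. C3-C6 drops to a single bond. N9-N7 rises to a triple bond and leaves as dinitrogen. The six-membered carbon ring stays, now with two double bonds, and the ketone stays on it.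

As drawn, from left to right, this step is a retro-Diels-Alder loss of dinitrogen from the bridged adduct of an azine and an alkene or allene.

So I have two questions. How high is the saddle point, and how far does that number differ from level to level? I fix the ground rules now. Here the level is B3LYP-D3(BJ)/def2-SVP in the gas phase, energies are told in electronic energy and a barrier is measured from the reactant at its lowest located minimum, save where something else is named. The saddle point and the minima on both sides were optimised at B3LYP-D3(BJ)/def2-SVP, and each other level here is a single point on those geometries.

I begin at the geometry's own level. The step has a 6.7 kcal/mol barrier above the reactant at its lowest located minimum, in electronic energy at B3LYP-D3(BJ)/def2-SVP in the gas phase. Between the two ends, the calculation finds a -34.8 kcal/mol reaction energy between the separate, relaxed molecules of the two sides, in electronic energy at B3LYP-D3(BJ)/def2-SVP in the gas phase.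

I take B3LYP/6-31G(d) next. The saddle point now stands at a 6.2 kcal/mol barrier above the reactant at its lowest located minimum, in electronic energy at B3LYP/6-31G(d)//B3LYP-D3(BJ)/def2-SVP in the gas phase. For the two ends I write down a -37.8 kcal/mol reaction energy between the separate, relaxed molecules of the two sides, in electronic energy at B3LYP/6-31G(d)//B3LYP-D3(BJ)/def2-SVP in the gas phase. How large is the shift in the barrier? With B3LYP-D3(BJ)/def2-SVP as the reference, B3LYP/6-31G(d)//B3LYP-D3(BJ)/def2-SVP moves the barrier, counted from the reactant at its lowest located minimum, by no more than 0.5 kcal/mol, in electronic energy in the gas phase: the two values count as about the same.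

One level remains: ωB97X-D/def2-SVP. Its single points give an 11.6 kcal/mol barrier above the reactant at its lowest located minimum, in electronic energy at ωB97X-D/def2-SVP//B3LYP-D3(BJ)/def2-SVP in the gas phase. The two ends come out with a -32.9 kcal/mol reaction energy between the separate, relaxed molecules of the two sides, in electronic energy at ωB97X-D/def2-SVP//B3LYP-D3(BJ)/def2-SVP in the gas phase. What is the shift this time? With B3LYP-D3(BJ)/def2-SVP as the reference, ωB97X-D/def2-SVP//B3LYP-D3(BJ)/def2-SVP gives a barrier, counted from the reactant at its lowest located minimum, that is 4.9 kcal/mol higher, in electronic energy in the gas phase.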